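`CC[C@@:6]1(C2CC2)[CH2:3][C:4](=O)[O:7]1>>CC[C:6](C1CC1)=[CH2:3].O=[C:4]=[O:7]`

`CC[C@@:6]1(CC(=O)OC)[CH2:3][C:4](=O)[O:7]1>>CC[C:6](CC(=O)OC)=[CH2:3].O=[C:4]=[O:7]`

Read from left to right, both reactions drawn here are of one class: each is a loss of carbon dioxide from a beta-lactone ([2+2] cycloreversion to an alkene).

The single change between the two structures is the group on C6: a cyclopropyl ring in the cyclopropyl member, a methylene carrying a methyl ester in the (methoxycarbonyl)methyl member. Each reactant has a four-membered ring of C3, C4, O7 and C6. C3 is a ring methylene, C4 a carbonyl carbon with its carbonyl oxygen outside the ring, and O7 the ring oxygen joining C4 to C6. C6 is a quaternary stereocentre: beside its two ring bonds it holds an ethyl group and the varied group. In both reactions C3-C4 breaks and C6-O7 breaks, and no bond forms between atoms that were unconnected. C3-C6 rises to a double bond, and O7-C4 rises to a double bond. The varied group stands directly on a reacting atom, one that loses its bond to oxygen. In the cyclopropyl member a ring carbon is bonded to C6; in the (methoxycarbonyl)methyl member the methylene is bonded to C6, and the ester carbonyl lies one carbon beyond it. The products are an alkene and carbon dioxide. In the alkene, C3 is a terminal methylene and C6 keeps the ethyl group and the varied group. Carbon dioxide takes C4, O7 and the carbonyl oxygen.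

For either member a barrier is the height above the reactant at its lowest located minimum; at 1.0 kcal/mol or less a gap counts as too close to call; every barrier below is an electronic energy at B3LYP-D3(BJ)/def2-SVP; one set of geometries, from the gas phase, serves both media. The cyclopropyl member comes to a barrier of 31.4 kcal/mol in the gas phase, the (methoxycarbonyl)methyl member to one of 35.1 kcal/mol; between the two lies a gap of 3.7 kcal/mol, the cyclopropyl member being the lower. The barriers in a conductor-like polarizable continuum model of toluene are 27.4 kcal/mol for the cyclopropyl member and 33.0 kcal/mol for the (methoxycarbonyl)methyl member; the gap is 5.6 kcal/mol, and the lower barrier is the cyclopropyl member's. Between the gas phase and the conductor-like model of toluene the two barriers move by -4.0 kcal/mol (the cyclopropyl member) and -2.1 kcal/mol (the (methoxycarbonyl)methyl member); the gap, the (methoxycarbonyl)methyl member's barrier less the cyclopropyl member's, goes from +3.7 kcal/mol to +5.6 kcal/mol: a move of 1.9 kcal/mol. Among 196 counted pairs that 106 reactions of the class form, a gap moves by 0.8 kcal/mol in the median where a barrier moves by 2.2 kcal/mol (sizes alone), and by 1.6 kcal/mol or less in eight pairs of ten; 151 of the pairs have a gap that is called in the gas phase: in the conductor-like model of toluene the order is kept in 145 of these, turned round in none and too close to call in 6; the count takes in this pair too. As for a further pair of this class, take the gap in the gas phase as the estimate of the gap in the conductor-like model of toluene, usually to within 1.6 kcal/mol; the barriers themselves move at least twice as far: 2.2 kcal/mol in the median against 0.8 kcal/mol; how true the continuum model is lies outside these numbers. This pair's gap moves by 1.9 kcal/mol, beyond the allowance of 1.6 kcal/mol; the cyclopropyl member has the lower barrier in the gas phase and in the conductor-like model of toluene alike: the order holds.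

How often such an estimate holds was counted on some computed cases of the class; for further cases it may hold less often.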